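`CC(=O)[C:3]1=[CH:4][C@H:8](c2ccccc2)[S:6](=O)(=O)[CH2:7]1>>CC(=O)[C:3](/[CH:4]=[CH:8]/c1ccccc1)=[CH2:7].O=[S:6]=O`

`C[C:3]1=[CH:4][C@H:8](c2ccccc2)[S:6](=O)(=O)[CH2:7]1>>C[C:3](/[CH:4]=[CH:8]/c1ccccc1)=[CH2:7].O=[S:6]=O`

The two reactions shown share their class: either one, taken from left to right as drawn, is a cheletropic loss of sulfur dioxide from a 3-sulfolene to a diene.

The acetyl member and the methyl member share their frame: each has on its left-hand side one molecule, a five-membered ring of four carbons and one sulfur, and on its right-hand side two molecules, an open-chain diene and sulfur dioxide. Around the ring the atoms run S6, C7, C3, C4, C8, and C8 is bonded back to S6; S6 bears two oxygens, and C8 bears a phenyl group. The bonds that are gone on the right-hand side are C8-S6 and C7-S6, the two links between S6 and the carbons, and S6 stands apart there with its two oxygens. On the right-hand side C3-C7 and C8-C4 are double bonds, where the left-hand side has single bonds, and C4-C3 is a single bond, where the left-hand side has a double bond. The four carbons C7, C3, C4 and C8 thus form an open chain with a double bond at each end, C7 being a methylene end and C8 the carbon with the phenyl group. The one group changed from member to member is the group on C3: acetyl in the acetyl member, methyl in the methyl member. On the left-hand side it sits on the ring carbon C3, an atom whose bonds change, next to C7, which is bonded to S6. On the right-hand side it sits on the same atom, an inner carbon of the chain.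

Which member has the lower, that is the more negative, reaction energy is said only for differences above 1.0 kcal/mol; reactants and products keep the structures optimised at B3LYP-D3(BJ)/def2-SVP, at whichever level their energy is computed; neither the kind of energy nor the medium changes: each number is an electronic reaction energy in the gas phase; both reaction energies are defined alike: the difference between the separate, relaxed molecules of the two sides, with the left-hand side subtracted. At B3LYP-D3(BJ)/def2-SVP the reaction energy of the acetyl member is 6.7 kcal/mol and that of the methyl member 5.9 kcal/mol, 0.8 kcal/mol from each other: no lower member is named. Taken at B3LYP-D3(BJ)/def2-TZVP, the reaction energy is 10.9 kcal/mol in the acetyl member's case and 9.8 kcal/mol in the methyl member's: the methyl member is lower in reaction energy by 1.1 kcal/mol. The difference, the methyl member's reaction energy less the acetyl member's, is what a formal exchange would cost or give: the methyl member's reaction forwards together with the acetyl member's backwards. Between B3LYP-D3(BJ)/def2-SVP and B3LYP-D3(BJ)/def2-TZVP the shifts in reaction energy are +4.2 kcal/mol for the acetyl member, +3.9 kcal/mol for the methyl member; that takes the difference from -0.8 kcal/mol to -1.1 kcal/mol: a change of 0.3 kcal/mol. The count for this class covers 397 pairs built from 293 reactions: the median sizes are 4.3 kcal/mol for the shift of a reaction energy and 0.5 kcal/mol for the change of a difference; in eight pairs out of ten the change stays at 1.1 kcal/mol or less; a lower member can be named at B3LYP-D3(BJ)/def2-SVP in 300 pairs: at B3LYP-D3(BJ)/def2-TZVP the same member is lower in 274, the other in none, and the call is too close in 26; this pair was itself counted. In the case of one more pair from this class, carry the difference at B3LYP-D3(BJ)/def2-SVP over unchanged; eight times out of ten the difference at B3LYP-D3(BJ)/def2-TZVP lies within 1.1 kcal/mol of that; in 274 of the 300 ranked pairs the lower member stays the same; for a single reaction energy the median shift is 4.3 kcal/mol, two times the difference's 0.5 kcal/mol or more; the accuracy of either level is not what these counts test. Carried over unchanged, this pair's difference would be off by 0.3 kcal/mol, within the 1.1 kcal/mol allowed; the call is too close at B3LYP-D3(BJ)/def2-SVP; at B3LYP-D3(BJ)/def2-TZVP the lower reaction energy belongs to the methyl member.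

How often such an estimate holds was counted on some computed cases of the class; for further cases it may hold less often.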